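Student: How high is the barrier for opening `CC1=CNC(=O)C1` to `[H]/N=C/C(C)=C\C=O`, and what does the transition state look like?

Tutor: Let us start with what a forecaster made of the structures alone. The forecaster thought at once of a ring opening with three events in the same step. Those events can be read off the labelled reaction, `C[C:1]1=[CH:9][NH:2][C:7](=O)[CH2:8]1>>[H]/[N:2]=[CH:9]/[C:1](C)=[CH:8]\[CH:7]=O`. H8 leaves C8, so C8-H8 breaks. H8 lands on the carbonyl carbon, so C7-H8 forms. The ring bond N2-C7 breaks. H8, C8, C1, C9, N2 and C7 make up a loop of six atoms.

The forecaster reasoned that this loop would not make the step easy, since C8 and C7 are directly bonded and the hydrogen would have to shift across an acute angle. It reasoned that such a constrained transfer should be costly. The forecaster argued further that the amide bond would be hard to cleave, and it expected the open-chain product to lie above the lactam. From that it guessed a large barrier. The forecaster inferred that the transition state should look like the product. It expected N2-C7 to be strongly stretched there, and it expected C7-H8 to be largely made but still elongated.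

Now to the calculation, geometry first. The reactant has C8-H8 measuring 1.10 Å at the reactant end of the path and N2-C7 measuring 1.38 Å. The calculation gives a saddle point with 1.22 Å for C7-H8 and 1.82 Å for C8-H8 and 1.54 Å for N2-C7 at the transition state. For comparison, the aldehyde has C7-H8 measuring 1.11 Å at the product end of the path. The motion across the saddle point belongs to a single imaginary frequency of 414i cm-1, and of the stretching of the three forming and breaking bonds in the imaginary mode, C8-H8 makes up 85%.

A word on terms: by bond order is meant the Wiberg bond order in the IAO basis, by charge the IAO charge, at B3LYP-D3(BJ)/def2-SVP. The calculation finds that C7-H8 has covered 72% of the way to its product bond order at the transition state, and that C8-H8 has covered 85% of the way to its product bond order. For the ring bond, N2-C7 has covered 33% of the way to its product bond order. As for the sequence, along the path N2-C7 lags behind C8-H8, and along the path the bonds change in one stage.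

Next the energies, and their convention: energies are given in electronic energy at M06-2X/def2-TZVP//B3LYP-D3(BJ)/def2-SVP in the gas phase, unless something else is named, and a barrier is counted from the minimum at the reactant end of the path. The calculation gives a barrier of 59.6 kcal/mol in electronic energy above the minimum at the reactant end of the path at M06-2X/def2-TZVP//B3LYP-D3(BJ)/def2-SVP in the gas phase. The change from lactam to open chain comes out as a reaction energy of 34.7 kcal/mol in electronic energy between the minima at the two ends of the path at M06-2X/def2-TZVP//B3LYP-D3(BJ)/def2-SVP in the gas phase.

Now the guesses, one at a time. On the height of the climb: the blind forecast of 72.0 kcal/mol for the barrier in electronic energy above the minimum at the reactant end of the path at M06-2X/def2-TZVP//B3LYP-D3(BJ)/def2-SVP in the gas phase came out 12.4 kcal/mol too high. On the new bond to hydrogen: the blind forecast of 1.40 Å for C7-H8 at the transition state came out 0.18 Å too long. On the ring bond: the forecast of 1.95 Å for N2-C7 came out 0.41 Å too long. On the position of the saddle point: the blind forecast that the transition state would be late holds: this is a late transition state.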